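`[H]/N=[C:3](\[C:9](=O)O)[CH:8](C)[OH:1]`

Bonds to make and bonds to break carry the labels C9, C3, C8 and O1 in `[H]/N=[C:3](\[C:9](=O)O)[CH:8](C)[OH:1]>>C[CH:8]=[C:3]=N.O=[C:9](O)[OH:1]`. A class here gathers steps in which the same bonds change; in this step a carbon-oxygen bond forms, a carbon-carbon bond breaks, a carbon-oxygen bond breaks and a carbon-carbon single bond becomes a double bond; its fellow members are steps that start from one molecule, from two public data sets, recomputed here. Membership goes by the changing bonds and by which of them share an atom, not by what else the molecule bears; the largest member has 10 non-hydrogen atoms.

Read the reactant along its chain of four carbons. C9 is the carbon of a carboxylic acid group, with its carbonyl oxygen and its hydroxyl group. C3 is an imine carbon: it bears C9 and C8 and is double-bonded to a nitrogen that carries one hydrogen. C8 is a secondary alcohol carbon, bearing a methyl group, one hydrogen and the hydroxyl oxygen O1, which carries a hydrogen of its own.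

The new bond is C9-O1, between the alcohol oxygen and the acid carbon. C9-C3 breaks, and the acid carbon leaves the chain. C8-O1 breaks, and C8 loses its oxygen. C8-C3 rises to a double bond. At the saddle point the reacting atoms C9, O1, C8 and C3 form a ring of four atoms.

The step splits one molecule into two. One is carbonic acid, in which C9 bears three oxygens, with O1 among them as a hydroxyl oxygen. The other is a ketenimine, in which C3 has double bonds to C8 and to the nitrogen.

In this class one molecule passes through the saddle point; level, geometries and harmonic frequencies: B3LYP-D3(BJ)/def2-SVP; an ideal gas, 298.15 K, 1 atm; barriers count from the minimum at the reactant end of the path. From electronic to Gibbs free energy a barrier adds three changes: zero-point energy, thermal enthalpy, and entropy times minus the temperature. For this step the calculation gives 70.5 kcal/mol in electronic energy and 67.8 kcal/mol in free energy: its correction is -2.7 kcal/mol. -2.8 kcal/mol is the median correction over 325 of the class's steps, and -4.6 kcal/mol to -1.5 kcal/mol holds four in five of them; the step told here lies inside that range. To estimate a further step of this class, take 2.8 kcal/mol off its electronic barrier and expect to be within 1.8 kcal/mol, as for at least four in five counted steps. Checked on this step itself: 67.7 kcal/mol from the rule, 67.8 kcal/mol from the calculation, a distance of 0.1 kcal/mol, inside the margin.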